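Before you think about any energy, look at two atoms: a positively charged nitrogen that carries a methyl group and, next door but one, a negatively charged carbon that carries a single hydrogen. Here is the step as drawn: `[H]/[C-:4]=C(\N)[N+:1](=C)[CH3:2]>>C=[N:1]/C(N)=[CH:4]\[CH3:2]`. The bonds that change in this step: a carbon-carbon bond forms and a carbon-nitrogen bond breaks; the members of its class, steps that start from one molecule, drawn from a public data set and recomputed here, share this pattern. The sorting looks at the changing bonds and at which of them share an atom, at nothing beyond in the molecule; the members hold up to 10 non-hydrogen atoms. What is the reactant, then? It is one molecule, neutral overall, with two formal charges in it: plus on N1, minus on C4. Neither structure as drawn holds a ring. N1 bears three carbons: the methyl carbon C2, a methylene end joined by a double bond, and a central carbon. That central carbon carries an amino group and is double-bonded to C4, which puts one atom between N1 and C4. Which atom has to change partners? C2 does, and it brings its three hydrogens along. In the same step, the C2-N1 bond breaks and a new bond, C2-C4, forms. What is new in the product? C4 now bears the methyl group beside its hydrogen, N1 is a neutral imine nitrogen bearing two carbons, and the formal charges of the reactant are gone. The geometries come from B3LYP-D3(BJ)/def2-SVP; the barriers, electronic energies in the gas phase, count from the minimum at the reactant end of the path. This step's barrier reads 43.2 kcal/mol at M06-2X/def2-TZVP and 42.1 kcal/mol at ωB97M-V/def2-TZVP, a move by -1.1 kcal/mol. Of its class 155 steps are computed alike: for them that move has a median of -0.4 kcal/mol, and eight of ten lie between -1.3 kcal/mol and +1.2 kcal/mol: this step lies inside that span. A small median move, -0.4 kcal/mol: the allowance is what to mind; what carries over to a next step computed alike is the barrier at M06-2X/def2-TZVP plus the class's median, with an allowance of 1.6 kcal/mol, as an estimate of the barrier at ωB97M-V/def2-TZVP: it held in eight of ten or more of these steps. This step's own barriers, 43.2 kcal/mol at M06-2X/def2-TZVP and 42.1 kcal/mol at ωB97M-V/def2-TZVP, differ by 1.1 kcal/mol; adding the median gives 42.8 kcal/mol and leaves 0.7 kcal/mol: within the allowance. This step is one of the 155 steps counted.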